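Bonds to make and break in `CN=[C:9]=[N:1]C.[O:4]=[CH:2][OH:6]>>C/N=[C:9](/[NH:1]C)[O:4][CH:2]=[O:6]`: N1-H6 and C9-O4 are new on the product side, and O6-H6 is gone. As drawn, from left to right, this step is an addition of a carboxylic acid to a carbodiimide over a ring of six, giving the O-acylisourea. The left side holds two molecules. The carbodiimide `CN=[C:9]=[N:1]C` has a methyl group on each nitrogen, and its central carbon, C9, is double-bonded to both nitrogens, one of them N1. The other molecule, `[O:4]=[CH:2][OH:6]`, is formic acid: O4 is its carbonyl oxygen, O6 its hydroxyl oxygen, and H6 the acid hydrogen on O6. Its carbon, C2, carries one hydrogen and no carbon group. The right side holds one molecule, `C/N=[C:9](/[NH:1]C)[O:4][CH:2]=[O:6]`. In it, the former H6 is bonded to N1, which also carries a methyl group, and O4 bridges C9 and C2. N1-C9 drops to a single bond. O4-C2 drops to a single bond, and C2-O6 rises to a double bond, which makes O6 the carbonyl oxygen of the product. The class is one in which two molecules become one; the two reaction energies told here are taken between the separate, relaxed molecules of the two sides, as the product side's energy less the reactant side's; a single level serves throughout, B3LYP-D3(BJ)/def2-SVP in the gas phase, for geometries and harmonic frequencies too. This step has an electronic reaction energy of -20.6 kcal/mol; with zero-point energy it stands at -17.6 kcal/mol: a correction of +3.0 kcal/mol. Every vibration keeps some energy even at absolute zero, its zero-point energy; one molecule made from two has more vibrations than the two had together. For the 22,029 computed steps of whatever class in which two molecules become one, the largest with 28 non-hydrogen atoms, the median of the corrections is +4.5 kcal/mol and four in five fall between +3.4 kcal/mol and +5.6 kcal/mol; where no class is known, add 4.5 kcal/mol to the electronic reaction energy and keep a margin of 1.1 kcal/mol. That margin comes from the classes counted, most of them cycloadditions, and holds less often outside them. For the 49 steps counted in this class alone the correction has a median of +2.6 kcal/mol and spans +2.4 kcal/mol to +2.9 kcal/mol in four cases of five; this step's own correction lies over that range. On a further step of the class the estimate of the reaction energy with zero-point energy is its electronic reaction energy plus 2.6 kcal/mol, give or take 0.3 kcal/mol, as far as that range reaches from the median; a margin here is on the correction alone, not on the reaction energy's own accuracy. Worked on this step, the rule by the count of molecules gives -16.1 kcal/mol; computed: -17.6 kcal/mol; 1.5 kcal/mol apart, outside the count's margin of 1.1 kcal/mol. The class's rule yields -20.6 kcal/mol plus 2.6 kcal/mol, that is -18.0 kcal/mol, and leaves 0.4 kcal/mol to the computed -17.6 kcal/mol: outside the class's margin of 0.3 kcal/mol; of the two the class's rule lands nearer.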